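Reading the left side of `c1ccc(-c2cc[c:8]([N+:2]#[C-:6])cc2)cc1>>c1ccc(-c2cc[c:8]([C:6]#[N:2])cc2)cc1` for what sits at the reacting atoms: ring carbon C8 carries the isocyano group, bound through N2, and C6 is the terminal atom of that group, attached to N2 alone. The step drawn here, read from left to right, is a rearrangement of an isocyanide to a nitrile.

Notes for later, reactant first. The molecule is a biphenyl: two six-membered benzene rings joined by one carbon-carbon single bond. One ring is a plain phenyl group with no further substituent. The other ring has two substituents, para to each other: that phenyl group at one end and the isocyano group at the other. The two ring carbons flanking C8 each bear a hydrogen and nothing else. As drawn, N2 has two neighbours, C8 and C6, and it has a formal positive charge. C6 has a formal negative charge and N2 as its one neighbour, through a triple bond. The molecule as a whole is neutral.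

Two bonds change between the labelled atoms. C8-N2 breaks and C8-C6 forms. The carbon-nitrogen triple bond is drawn on both sides, and the biphenyl skeleton is the same on both sides, so the two structures are isomers. New in the product is the bond from the ring to C6: C8 now bears C6, C6 bears the triple bond to N2, N2 is the terminal atom, and both atoms have lost their formal charges, leaving a cyano group para to the phenyl group.

Both barriers are electronic energies in the gas phase, counted from the reactant at its lowest located minimum, on geometries from B3LYP-D3(BJ)/def2-SVP. This step's barrier is 42.0 kcal/mol at B3LYP-D3(BJ)/def2-SVP and 39.2 kcal/mol at B3LYP-D3(BJ)/def2-TZVP: it moves by -2.8 kcal/mol. Of its class 192 steps are computed alike: for them that move has a median of -2.8 kcal/mol, and eight of ten lie between -3.4 kcal/mol and -2.5 kcal/mol: this step lies inside that span. Add the class's median to a barrier at B3LYP-D3(BJ)/def2-SVP: in eight of ten or more of these steps the sum lay within 0.6 kcal/mol of the barrier at B3LYP-D3(BJ)/def2-TZVP; on a next step of the class allow for as much. Tried on this step: 39.2 kcal/mol expected, 39.2 kcal/mol found at B3LYP-D3(BJ)/def2-TZVP: off by 0.0 kcal/mol, inside the allowance.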